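Which groups sit on or next to the reacting atoms of `O=C1CC[N+:8](=[CH2:6])[N-:3]1.Cl[C:5]#[CH:7]>>O=C1CC[N:8]2[CH2:6][C:5](Cl)=[CH:7][N:3]12`?

The step drawn here, read from left to right, is a 1,3-dipolar cycloaddition of an azomethine imine to an alkyne.

What does each molecule bring? The first is a five-membered ring that holds N3 and N8 side by side, with a carbonyl carbon and two methylene carbons completing it. N3 bears the formal negative charge and is bonded to the carbonyl carbon. N8 bears the formal positive charge, is bonded to a ring methylene, and carries C6, a methylene end outside the ring, through a double bond. The second molecule is an alkyne with chlorine on C5 and hydrogen on C7.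

Which bonds change? C6-C5 forms and N3-C7 forms. C6-N8 drops to a single bond, and the triple bond C5-C7 is a double bond in the product.

What is new in the product? A second five-membered ring, made of N3, N8, C6, C5 and C7, shares the nitrogen-nitrogen bond with the old ring. C5 now bears chlorine and C6, C7 bears hydrogen and N3, and the formal charges are gone.

Both barriers are electronic energies in the gas phase, counted from the separated molecules, on geometries from B3LYP-D3(BJ)/def2-SVP. This step's barrier reads 6.0 kcal/mol at B3LYP-D3(BJ)/def2-SVP and 10.0 kcal/mol at ωB97M-V/def2-TZVP, a move by +4.0 kcal/mol. The moves of 392 steps computed alike in its class have the median +5.2 kcal/mol; between +4.0 kcal/mol and +6.7 kcal/mol fall eight of ten moves: this step lies at the lower edge of that span. The class's median added to the barrier at B3LYP-D3(BJ)/def2-SVP estimates the barrier at ωB97M-V/def2-TZVP for a next step computed alike, 1.5 kcal/mol being the allowance: the sum lay that near in eight of ten or more of the steps counted. Taken as it is, this step's barrier at B3LYP-D3(BJ)/def2-SVP misses the one at ωB97M-V/def2-TZVP by 4.0 kcal/mol; the class's median added gives a sum of 11.2 kcal/mol, 1.2 kcal/mol away: within the allowance. This step is itself among the 392 steps counted.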